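`c1ccc(CC[S@H+:6][SiH2-:9])cc1`

On the sulfur S6 of the reactant sit three partners: a chain of two methylene groups that ends in a phenyl ring, the hydrogen H6 and the silicon Si9, which bears two hydrogens of its own. The step as drawn is `c1ccc(CC[S@H+:6][SiH2-:9])cc1>>c1ccc(CC[S:6][SiH3:9])cc1`. The step drawn here, read from left to right, is a shift of a hydrogen from sulfur to silicon in the Lewis adduct of a silylene with a single thiol molecule, the second half of the insertion into the S-H bond, computed in the gas phase. S6 carries a positive formal charge in the reactant and Si9 a negative one, and the drawing specifies a configuration at S6. Each of these two atoms has three neighbours in the reactant. In the product neither atom carries a formal charge, and the drawing specifies no configuration at sulfur. S6 there has two neighbours, the methylene carbon of the chain and Si9, while Si9 has four: S6, the former H6 and the two hydrogens it bore in the reactant. One bond forms and one breaks: Si9-H6 forms, and S6-H6 breaks. Nothing was optimised in a solvent model: the gas-phase geometries are kept, and the energy in such a model is computed on them as they are; the zero of every barrier is the reactant at its lowest located minimum; the level is B3LYP-D3(BJ)/def2-SVP throughout, and the kind of energy is electronic. From the gas phase to a conductor-like polarizable continuum model of acetonitrile this step's barrier goes from 17.9 kcal/mol to 20.8 kcal/mol; that makes a shift of +2.9 kcal/mol. Taking the 141 counted steps of the class together, the median shift of the barrier is +3.7 kcal/mol; eight of ten lie between +2.8 kcal/mol and +4.6 kcal/mol; this step belongs to those counted and lies within that span. Should a further step of the class come up, the barrier in the conductor-like model of acetonitrile is estimated as the one in the gas phase plus 3.7 kcal/mol; that estimate has a margin of 0.9 kcal/mol, the span's greatest distance from the median; the margin speaks of the shift alone and leaves open whether the continuum model is right. Worked through for this step, 17.9 kcal/mol plus 3.7 kcal/mol equals 21.6 kcal/mol; the barrier computed in the conductor-like model of acetonitrile is 20.8 kcal/mol; the two lie 0.8 kcal/mol apart, inside the margin; had nothing been added, 2.9 kcal/mol would lie between the two.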